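The methoxymethyl member is drawn as `COC[C:7](=[O:6])/[CH:8]=[C:1](/C)[O:2][C:9](C)=O>>COC/[C:7]([O:6][C:9](C)=O)=[CH:8]/[C:1](C)=[O:2]`, and the 3-furyl member as `C[C:9](=O)[O:2]/[C:1](C)=[CH:8]\[C:7](c1ccoc1)=[O:6]>>C[C:9](=O)[O:6]/[C:7](c1ccoc1)=[CH:8]\[C:1](C)=[O:2]`. The pair shown is made of two reactions of a single class: from left to right as drawn, a 1,5-shift of an acyl group between the two oxygens of an enol ester of a 1,3-dicarbonyl compound each time.

Both the methoxymethyl member and the 3-furyl member are built on one chain of five atoms, O2, C1, C8, C7 and O6, with a methyl group on C1 and an acetyl group whose carbonyl carbon is C9. The left-hand side of each reaction is an enol ester with C9 on O2 and a ketone carbonyl at C7. The right-hand side is its isomer, an enol ester with C9 on O6 and a ketone carbonyl at C1. Between the two sides, O6-C9 forms and O2-C9 breaks. C7-C8 and C1-O2 each rise to a double bond, and O6-C7 and C8-C1 each drop to a single bond. The one group changed stands on C7: in the methoxymethyl member a methoxymethyl group, joined through its methylene carbon, and in the 3-furyl member a 3-furyl group, joined through a ring carbon. On each side this group sits directly on C7, an atom whose bonds change, and next to O6 and C8. C9 lies four bonds from C7 on the left-hand side, by way of C8, C1 and O2, and two bonds from C7 on the right-hand side, by way of O6.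

Which member has the lower, that is the more negative, reaction energy is said only for differences above 1.0 kcal/mol; in the solvent model no structure is relaxed again: reactants and products stand as optimised in the gas phase; only the medium changes; the reaction energies stay electronic and at B3LYP-D3(BJ)/def2-SVP; both reaction energies are defined alike: the difference between the reactant and the product, each at its lowest located minimum, with the left-hand side subtracted. The methoxymethyl member has a reaction energy of 1.1 kcal/mol in the gas phase, the 3-furyl member one of 0.0 kcal/mol: the 3-furyl member is lower in reaction energy by 1.1 kcal/mol. In a conductor-like polarizable continuum model of toluene the methoxymethyl member shows a reaction energy of 0.8 kcal/mol, the 3-furyl member one of -0.1 kcal/mol, 0.9 kcal/mol from each other: no lower member is named. Subtracting the methoxymethyl member's reaction energy from the 3-furyl member's gives the energy of a formal exchange: the 3-furyl member's reaction forwards, the methoxymethyl member's backwards. Putting the conductor-like model of toluene in place of the gas phase shifts the methoxymethyl member's reaction energy by -0.3 kcal/mol and the 3-furyl member's by -0.1 kcal/mol; that takes the difference from -1.1 kcal/mol to -0.9 kcal/mol: a change of 0.2 kcal/mol. Within the class (292 counted pairs from 222 reactions), one reaction energy shifts by 0.1 kcal/mol and a pair's difference by 0.2 kcal/mol (median sizes); in eight pairs out of ten the difference changes by 0.4 kcal/mol at most; of 76 pairs with a lower member in the gas phase, that member is still the lower in the conductor-like model of toluene in 63, the other one in none, and the call is too close in 13; this pair is part of that count. In the case of one more pair from this class, the difference in the gas phase serves as the estimate in the conductor-like model of toluene, to within 0.4 kcal/mol eight times out of ten; in 63 of the 76 ranked pairs the lower member stays the same; here the difference is no steadier than a single reaction energy, whose median shift is 0.1 kcal/mol against 0.2 kcal/mol; the accuracy of the continuum model is not what these counts test. This pair: a change of 0.2 kcal/mol in the difference, within the 0.4 kcal/mol that covers eight pairs in ten; the ranking that can be given in the gas phase, with the 3-furyl member lower, is too close to call in the conductor-like model of toluene.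

How often such an estimate holds was counted on some computed cases of the class; for further cases it may hold less often.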